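Which bonds have to change in `CC[C:5](=O)[N:6](C)/[CH:2]=[N:3]/c1ccoc1>>CC[C:5](=O)[N:3](c1ccoc1)/[CH:2]=[N:6]/C`, and how high is the barrier of this step?

C5-N3 is the new bond to make, and C5-N6 breaks. As drawn, from left to right, this step is a 1,3-shift of an acyl group between the two nitrogens of an amidine.

Take the reactant, `CC[C:5](=O)[N:6](C)/[CH:2]=[N:3]/c1ccoc1`, atom by atom. C5 is the carbonyl carbon of a propanoyl group: it has a double bond to oxygen, a single bond to the ethyl group and a single bond to N6. N6 has three single bonds, to C5, to a methyl group and to C2. C2 has one hydrogen and stands between the two nitrogens, with a single bond to N6 and a double bond to N3. N3 also has a single bond to a furan ring, a five-membered ring with one oxygen, joined to N3 through a ring carbon that is not next to that oxygen.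

In the product, `CC[C:5](=O)[N:3](/[CH:2]=[N:6]/C)c1ccoc1`, N6-C2 rises to a double bond and C2-N3 drops to a single bond. N3 now bears C5, C2 and the furan ring, while N6 bears C2 and the methyl group.

Counted from the reactant at its lowest located minimum: electronic energies, gas phase, geometries from B3LYP-D3(BJ)/def2-SVP throughout. The barrier of this step: 41.6 kcal/mol at B3LYP/def2-SVP; 40.8 kcal/mol at B3LYP-D3(BJ)/def2-SVP; the move, -0.8 kcal/mol. In its class 86 steps are computed alike, median move -0.2 kcal/mol; eight of ten moves range from -1.0 kcal/mol to +0.7 kcal/mol: this step lies inside that span. A small median move, -0.2 kcal/mol: the allowance is what to mind; the class's median added to the barrier at B3LYP/def2-SVP estimates the barrier at B3LYP-D3(BJ)/def2-SVP for a next step computed alike, 0.9 kcal/mol being the allowance: among the steps counted the allowance covered eight of ten or more. This step's own barriers, 41.6 kcal/mol at B3LYP/def2-SVP and 40.8 kcal/mol at B3LYP-D3(BJ)/def2-SVP, differ by 0.8 kcal/mol; the median puts the sum at 41.4 kcal/mol, a distance of 0.6 kcal/mol: within the allowance. This step is itself among the 86 steps counted.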